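`CC(=O)C(N)[CH:2]([OH:6])[OH:8]`

Three atoms make up the ring in which bonds break and form: the carbon C2, the hydrogen H2 that it carries, and the hydroxyl oxygen O6 on the same carbon. The reactant is `CC(=O)C(N)[CH:2]([OH:6])[OH:8]`, a carbon bearing two hydroxyl groups next to the amine-bearing carbon and the acetyl group. The whole step is `CC(=O)C(N)[CH:2]([OH:6])[OH:8]>>[H]/[O+:8]=[C-:2]\C(N)C(C)=O.[OH2:6]`.

What must happen can be read from the drawing. C2-H2 breaks, C2-O6 breaks, and O6-H2 forms, so that O6 departs with H2 as water, `O`. What stays is `[H]/[O+:8]=[C-:2]\C(N)C(C)=O`, in which C2 holds only the chain and O8. In the drawing, C2-O8 rises to a double bond, with a formal positive charge on O8 and a formal negative charge on C2.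

Several things are open. Where do the three atoms stand at given points of the path, and what is the energy there? Where on the path does the transition state lie? How far has each bond come at that place? How high is the barrier?

Two conventions come before any number. For the bonds, bond orders are Wiberg bond orders in the IAO basis and charges are IAO charges. For the energies, the level is B3LYP-D3(BJ)/def2-SVP in the gas phase and the energies are given in electronic energy, unless something else is named; a barrier is counted from the minimum at the reactant end of the path.

Now the walk from the reactant end. The things to watch are the distance of O6 from C2 and the distance of H2 from each of its two partners. In the calculation, 25% into the stretch of the path in which the bonds change, the electronic energy at B3LYP-D3(BJ)/def2-SVP in the gas phase stands at 41.3 kcal/mol above the minimum at the reactant end of the path; O6-H2 is 2.14 Å long (bond order 0.01), C2-H2 is 1.08 Å long (0.93), C2-O6 is 1.99 Å long (0.66).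

Where is the top of the path? The calculation finds that the transition state lies at 56% of the stretch of the path in which the bonds change. As a place between the two ends, judged by how far the bond changes have come, the transition state is central.

Do the three bonds stand equally far along at that place? For the carbon-oxygen bond against the bond that holds the hydrogen, C2-O6 is further along than C2-H2 at the transition state. For the two bonds of the hydrogen itself, at the transition state, C2-H2 and O6-H2 are about equally far along.

Does the path have a pause anywhere? According to the calculation, the path runs in one stage.

How high is the top? The calculation gives a 62.9 kcal/mol barrier in electronic energy above the minimum at the reactant end of the path at B3LYP-D3(BJ)/def2-SVP in the gas phase. On the same geometries it gives a 66.2 kcal/mol barrier in electronic energy above the minimum at the reactant end of the path at ωB97M-V/def2-TZVP//B3LYP-D3(BJ)/def2-SVP in the gas phase.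

What remains is the product end. The questions there are whether the former H2 sits on O6 at the length of a water molecule's bond, what is left between C2 and the departing oxygen, and where the energy stands. In the calculation, 98% into the stretch of the path in which the bonds change, the electronic energy at B3LYP-D3(BJ)/def2-SVP in the gas phase stands at 51.2 kcal/mol above the minimum at the reactant end of the path; O6-H2 is 1.00 Å long (bond order 0.73), C2-H2 is 1.76 Å long (0.17), C2-O6 is 2.54 Å long (0.12).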